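Look at the reactant `CO[C@H:5]([CH:2]=[CH2:9])[O:8][C:7]#[N:1]` before you think about any energy. C5 is a crowded crossroads of groups: it carries a methoxy group, a vinyl group made of C2 and C9, and the oxygen O8 of a cyanate group, in which O8 is tied to C7 and C7 is triply bonded to N1. Now look at the product `CO/[CH:5]=[CH:2]/[CH2:9][N:1]=[C:7]=[O:8]`. What has happened? The nitrogen sits on C9, and O8 has left C5. So N1-C9 forms and O8-C5 breaks. Along the carbon chain, C5-C2 rises to a double bond and C2-C9 drops to a single bond. In the cyanate group, C7-O8 rises to a double bond, and N1-C7 gives up its triple bond and is drawn double in the product. The methoxy group stays on C5 throughout and ends up on the new alkene.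

How do the reacting atoms meet? At the saddle point they form a ring of six atoms: N1, C7, O8, C5, C2 and C9.

You now have two questions. How high is the barrier of this step, and how does that number depend on the level you name with it? Before any energy, the convention: what follows is electronic energy at B3LYP-D3(BJ)/def2-SVP in the gas phase wherever nothing else is named, with each barrier counted from the reactant at its lowest located minimum. The geometries were all found at that level, and the other levels are single points on them.

For the heights, on the geometries optimised at B3LYP-D3(BJ)/def2-SVP, the saddle point's and those of the minima on both sides, the barrier in electronic energy above the reactant at its lowest located minimum in the gas phase comes to 7.5 kcal/mol at B3LYP-D3(BJ)/def2-SVP, 7.1 kcal/mol at B3LYP-D3(BJ)/6-31G(d), 13.7 kcal/mol at M06-2X/def2-TZVP and 11.1 kcal/mol at ωB97X-D/def2-TZVP.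

What does the reaction energy look like at the geometry's own level? The calculation returns a -28.9 kcal/mol reaction energy in electronic energy between the separate, relaxed molecules of the two sides at B3LYP-D3(BJ)/def2-SVP in the gas phase.

Now take the shifts one level at a time, in the same order. To begin, in electronic energy in the gas phase, the change from B3LYP-D3(BJ)/def2-SVP to B3LYP-D3(BJ)/6-31G(d)//B3LYP-D3(BJ)/def2-SVP moves the barrier, counted from the reactant at its lowest located minimum, by 0.4 kcal/mol, which counts as about the same. Next, in electronic energy in the gas phase, the change from B3LYP-D3(BJ)/def2-SVP to M06-2X/def2-TZVP//B3LYP-D3(BJ)/def2-SVP raises the barrier, counted from the reactant at its lowest located minimum, by 6.2 kcal/mol. And for the remaining level, in electronic energy in the gas phase, the change from B3LYP-D3(BJ)/def2-SVP to ωB97X-D/def2-TZVP//B3LYP-D3(BJ)/def2-SVP raises the barrier, counted from the reactant at its lowest located minimum, by 3.6 kcal/mol.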